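`C/[N+:8]([CH2-:4])=[CH:9]\c1ccc([N+](=O)[O-])cc1.FC(F)[C:2]#[CH:3]`

What does exchanging the group on C9 do to the barrier and to the transition state of this ring closure?

The single change is that group: a 4-fluorophenyl ring in one member, a 4-nitrophenyl ring in the other, with everything else identical. The 4-nitrophenyl member reacts as `C/[N+:8]([CH2-:4])=[CH:9]\c1ccc([N+](=O)[O-])cc1.FC(F)[C:2]#[CH:3]>>C[N:8]1[CH2:4][C:2](C(F)F)=[CH:3][C@H:9]1c1ccc([N+](=O)[O-])cc1`, and the 4-fluorophenyl member starts from `[CH2-:4]/[N+:8](C)=[CH:9]/c1ccc(F)cc1` with the same partner, `[CH:3]#[C:2]C(F)F`. In the drawing, C4 is the methylene end on N8, C9 is the carbon joined to N8 by the double bond, and C2 and C3 are the two carbons of the triple bond, with C2 bearing the difluoromethyl group. Two bonds form, C9-C3 and C4-C2, so the product holds a five-membered ring of N8, C4, C2, C3 and C9. C9-N8 drops to a single bond, and C3-C2 goes from triple to double. The varied group sits directly on an atom that gains a bond, while C4, the other carbon of the ylide part that gains one, stands two bonds from C9 through N8.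

Three things are open. What does the change do to the barrier? Does the new bond at C9 differ between the members at the transition state? And what of the new bond at the other end?

The setting, unless another is named: electronic energy, ωB97M-V/def2-TZVP//B3LYP-D3(BJ)/def2-SVP, the gas phase, with a barrier measured from the separated molecules. In the calculation, going from the 4-fluorophenyl member to the 4-nitrophenyl member raises the barrier in electronic energy above the separated molecules at ωB97M-V/def2-TZVP//B3LYP-D3(BJ)/def2-SVP in the gas phase by 2.3 kcal/mol, from -5.9 kcal/mol to -3.6 kcal/mol.

By bond order is meant the Wiberg bond order in the IAO basis, by charge the IAO charge, at B3LYP-D3(BJ)/def2-SVP. The new bond at the carbon carrying the group is the one to look at to begin with: C9-C3 at the transition state of the 4-fluorophenyl member, 2.53 Å, is longer than that bond at the transition state of the 4-nitrophenyl member, 2.49 Å. At the methylene end, C4-C2 at the transition state of the 4-nitrophenyl member, 2.43 Å, is shorter than that bond at the transition state of the 4-fluorophenyl member, 2.53 Å. Inside each member, how do the two distances compare? C9-C3 at the transition state of the 4-fluorophenyl member, 2.53 Å, and C4-C2, 2.53 Å, are about the same, and C4-C2 at the transition state of the 4-nitrophenyl member, 2.43 Å, is shorter than C9-C3, 2.49 Å. How far has each bond come? At the transition state of the 4-fluorophenyl member, C9-C3 and C4-C2 are about equally far along, and at the transition state of the 4-nitrophenyl member, C4-C2 and C9-C3 are about equally far along. As for the place on the path, the transition state is early in both members. What of the charges on the reacting carbons? The charge on C4 at the transition state of the 4-nitrophenyl member, -0.25 e, is more positive than that at the transition state of the 4-fluorophenyl member, -0.30 e, and the two members are about the same in the charge on C9, the charge on C3 and the charge on C2, all at the transition state.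

The step ends at the five-membered ring, and there the reaction energy in electronic energy between the separate, relaxed molecules of the two sides at ωB97M-V/def2-TZVP//B3LYP-D3(BJ)/def2-SVP in the gas phase for the 4-nitrophenyl member, -92.3 kcal/mol, is higher than that for the 4-fluorophenyl member, -95.6 kcal/mol.

And the C4-C2 distance at the transition state, how does it go with the barrier in this pair?

In this pair the lower barrier in electronic energy above the separated molecules at ωB97M-V/def2-TZVP//B3LYP-D3(BJ)/def2-SVP in the gas phase goes with the longer C4-C2 distance at the transition state.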